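The reactant end of the path holds two partners, and the reaction as drawn is `[CH2:1]=[CH:7][O-:8].C[C:2](C)=[CH:10][CH:3]=[O:6]>>C[C:2](C)([CH2:1][CH:7]=[O:8])/[CH:10]=[CH:3]/[O-:6]`.

As drawn, from left to right, this step is a Michael addition of an enolate or phenolate through carbon.

Read the two partners atom by atom. The anion is `[CH2:1]=[CH:7][O-:8]`, a chain of three heavy atoms: C1 is a methylene end, joined by a double bond to C7, and C7 carries O8, which bears the negative charge. The neutral partner is `C[C:2](C)=[CH:10][CH:3]=[O:6]`, a chain of four heavy atoms with two methyl groups on its far end: C2 carries those two methyl groups and is joined by a double bond to C10, C10 is joined to C3, and C3 is joined by a double bond to O6.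

The drawn product is `C[C:2](C)([CH2:1][CH:7]=[O:8])/[CH:10]=[CH:3]/[O-:6]`. There C2 has four carbon neighbours: the two methyl groups, C1 and C10. C1 keeps its two hydrogens and stands between C2 and C7. One new bond is drawn: C1-C2 forms. On the side of the anion, C1-C7 drops to a single bond and C7-O8 rises to a double bond. On the other side, C2-C10 drops to a single bond, C10-C3 rises to a double bond and C3-O6 drops to a single bond. The negative charge, drawn on O8 at one side of the arrow, is drawn on O6 at the other.

For what comes now, energies are given in electronic energy at B3LYP-D3(BJ)/ma-def2-SVP (with p functions on hydrogen) in a conductor-like polarizable continuum model of dimethyl sulfoxide, unless something else is named, and a barrier is counted from the complex of the two partners; the geometries were optimised in that medium too. For the bonds, the bond orders are of Wiberg's kind, in the IAO basis and the charges are IAO charges.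

The atoms to look at are C1 and C2, the two ends of the new bond. At 1% of the stretch of the path in which the bonds change the electronic energy at B3LYP-D3(BJ)/ma-def2-SVP (with p functions on hydrogen) in a conductor-like polarizable continuum model of dimethyl sulfoxide is 2.7 kcal/mol above the complex of the two partners, with C1-C2 at 2.85 Å (bond order 0.05).

Where does the transition state lie? The transition state comes at 51% of the stretch of the path in which the bonds change.

How high does it stand? The climb comes out as a barrier of 6.6 kcal/mol in electronic energy above the complex of the two partners at B3LYP-D3(BJ)/ma-def2-SVP (with p functions on hydrogen) in a conductor-like polarizable continuum model of dimethyl sulfoxide. Beside it the calculation places a barrier of 12.2 kcal/mol in electronic energy above the complex of the two partners at ωB97M-V/def2-TZVP//B3LYP-D3(BJ)/ma-def2-SVP (with p functions on hydrogen) in a conductor-like polarizable continuum model of dimethyl sulfoxide.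

How far has the bond change come at the transition state? Judged by how far the bond change has come at the transition state, 35% (under 40% early, over 60% late), the transition state is early; the per cent of the stretch says where it lies on the way, which is another measure.

At which place on the path does C1-C2 pass the middle of its own change? C1-C2 is half changed at 62% of the stretch of the path in which the bonds change.

The path runs in one stage. The bond to look at is C1-C2. At 75% of the stretch of the path in which the bonds change the electronic energy at B3LYP-D3(BJ)/ma-def2-SVP (with p functions on hydrogen) in a conductor-like polarizable continuum model of dimethyl sulfoxide is 3.4 kcal/mol above the complex of the two partners, with C1-C2 at 1.98 Å (bond order 0.64).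

At 75% of that stretch the path is not yet at its end: the energy there lies 11.6 kcal/mol above the minimum at the product end of the path. The calculation finds a reaction energy in electronic energy between the minima at the two ends of the path at B3LYP-D3(BJ)/ma-def2-SVP (with p functions on hydrogen) in a conductor-like polarizable continuum model of dimethyl sulfoxide that comes to -8.2 kcal/mol.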